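`CCC(=O)[C:3]1=[CH:2][CH2:4][S:8][CH:6]=[CH:1]1`

The reactant is a six-membered ring that holds one sulfur atom. A propanoyl group sits on C3, whose ring neighbours are C2 and C1. S8 is bonded to C4, a saturated ring carbon with two hydrogens, and to C6, which carries one hydrogen and is also bonded to C1. The reaction, with its atoms labelled, is `CCC(=O)[C:3]1=[CH:2][CH2:4][S:8][CH:6]=[CH:1]1>>CCC(=O)/[C:3]([CH:2]=[CH2:4])=[CH:1]/[CH:6]=[S:8]`. As drawn, from left to right, this step is a six-electron ring opening of a 2H-thiopyran, in which the bond from sulfur to the saturated ring carbon breaks, to an open-chain thiocarbonyl compound with a cis middle double bond. In the open chain on the right, C3 bears the propanoyl group and a vinyl group made of C2 and C4, and C6 is doubly bonded to S8. The drawing shows that S8-C4 breaks, that S8-C6, C4-C2 and C3-C1 each rise to a double bond, and that C2-C3 and C1-C6 each drop to a single bond.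

From these structures the forecaster reasoned that one reorganisation of the ring bonds should pass through one transition state. It thought that nothing in the structure pointed to a zwitterionic or biradical intermediate, and it expected the path to run smoothly in one stage. The forecaster argued that the open chain should lie above the ring, since thiocarbonyl pi bonds should be weak. The transition state should then resemble the product and come late. The sulfur-carbon bond should be largely broken there and the thiocarbonyl bond substantially formed. The forecaster judged that the weak sulfur-carbon bond should help the opening, while the poor thiocarbonyl bond and the uphill balance should push the barrier up.

Energies are given in electronic energy at B3LYP-D3(BJ)/def2-SVP in the gas phase and a barrier is counted from the minimum at the reactant end of the path, unless something else is named. Throughout, the bond orders are of Wiberg's kind, in the IAO basis. Along the path the bond to watch is S8-C4. 27% of the way along the stretch of the path in which the bonds change, the electronic energy at B3LYP-D3(BJ)/def2-SVP in the gas phase lies 18.0 kcal/mol above the minimum at the reactant end of the path; S8-C4 measures 2.24 Å (bond order 0.77). Where does the transition state lie? The transition state lies at 67% of the stretch of the path in which the bonds change. There S8-C4 is the bond to look at again: 67% of the way along the stretch of the path in which the bonds change, the electronic energy at B3LYP-D3(BJ)/def2-SVP in the gas phase lies 25.4 kcal/mol above the minimum at the reactant end of the path; S8-C4 measures 2.64 Å (bond order 0.29).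

For the height of this saddle point, the calculation gives a barrier of 33.4 kcal/mol at ωB97M-V/def2-TZVP//B3LYP-D3(BJ)/def2-SVP in the gas phase, in electronic energy, above the minimum at the reactant end of the path. The path itself has a barrier of 25.4 kcal/mol at B3LYP-D3(BJ)/def2-SVP in the gas phase, in electronic energy, above the minimum at the reactant end of the path. On that height, the blind forecast of 32.0 kcal/mol for the barrier in electronic energy above the minimum at the reactant end of the path at B3LYP-D3(BJ)/def2-SVP in the gas phase proved 6.6 kcal/mol too high. For the placing of the saddle point, the blind forecast that the transition state would be late holds: judged by how far the bond change has come at the transition state, 77% (under 40% early, over 60% late), the transition state is late; the per cent of the stretch says where it lies on the way, which is another measure. How many stages does the path have? The blind forecast that the path would run in one stage holds: the path has a single stage.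

The path goes on beyond the point at 67% of the stretch of the path in which the bonds change: the energy there is still 2.0 kcal/mol above the minimum at the product end of the path. The calculation finds a reaction energy of 23.4 kcal/mol at B3LYP-D3(BJ)/def2-SVP in the gas phase, in electronic energy, between the minima at the two ends of the path.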